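`CS/[CH:5]=[CH:3]/[CH:6]=[CH2:9].NC(=O)[CH:7]=[CH2:8]`

Both reactions start from the same amide, `[CH2:8]=[CH:7]C(N)=O`, and both build a six-membered ring with the amide group on C7 and a ring double bond between C3 and C6. In each, C9-C8 and C5-C7 form as the two new bonds. C6-C3 rises to a double bond, while C9-C6, C3-C5 and C8-C7 each drop to a single bond. In each member the reacting atoms form a ring of six atoms, and the transition state is exo, with the amide carbonyl group s-cis to the reacting C8-C7 double bond.

One thing differs, the group on C5: methylthio in `[CH2:9]=[CH:6]/[CH:3]=[CH:5]/SC`, trifluoromethyl in `[CH2:9]=[CH:6]/[CH:3]=[CH:5]/C(F)(F)F`. The exchange sits directly on an atom that gains a bond, with C5 at one terminus of the diene and C9 at the other. How high is the barrier with each group? How long is C5-C7 at each transition state, and does C9-C8, at the opposite terminus, register the exchange at all? What charge do the reacting carbons carry, and where does each step end?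

Unless something else is named, an energy here is an electronic energy at ωB97M-V/def2-TZVP on geometries from B3LYP-D3(BJ)/def2-SVP in the gas phase, and a barrier is counted from the separated molecules. In the calculation, from the trifluoromethyl member to the methylthio member the barrier in electronic energy above the separated molecules at ωB97M-V/def2-TZVP//B3LYP-D3(BJ)/def2-SVP in the gas phase goes down by 2.2 kcal/mol, from 16.5 kcal/mol to 14.3 kcal/mol.

The two transition states can now be taken bond by bond. The bond orders are of Wiberg's kind, in the IAO basis and the charges are IAO charges, at B3LYP-D3(BJ)/def2-SVP. The group stands on C5. How long is C5-C7 in each member? In the optimised structures, C5-C7 at the transition state of the trifluoromethyl member, 2.45 Å, is shorter than that bond at the transition state of the methylthio member, 2.53 Å. Turning to the opposite terminus, the structures show C9-C8 at 2.04 Å at the transition state of the methylthio member, and beside it C9-C8 at 2.07 Å at the transition state of the trifluoromethyl member.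

Within each member, which of the two new bonds has come further? At the transition state of the methylthio member, C9-C8 is further along than C5-C7, and C9-C8 is further along than C5-C7 at the transition state of the trifluoromethyl member. As for the position of the saddle point on the path, the transition state is early in both members.

The charges on the carbons of C5-C7 come next. The charge on C5 at the transition state of the methylthio member, -0.23 e, is more negative than that at the transition state of the trifluoromethyl member, -0.20 e. Across the forming bond, the charge on C7 at the transition state of the trifluoromethyl member, -0.19 e, is more positive than that at the transition state of the methylthio member, -0.22 e. At the carbons of C9-C8, the two members are about the same in the charge on C9 and the charge on C8, all at the transition state.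

On the product side, the reaction energy in electronic energy between the separate, relaxed molecules of the two sides at ωB97M-V/def2-TZVP//B3LYP-D3(BJ)/def2-SVP in the gas phase for the trifluoromethyl member, -49.0 kcal/mol, is lower than that for the methylthio member, -46.5 kcal/mol.

Does the C5-C7 distance at the transition state go along with the barrier here?

In this pair the lower barrier in electronic energy above the separated molecules at ωB97M-V/def2-TZVP//B3LYP-D3(BJ)/def2-SVP in the gas phase goes with the longer C5-C7 distance at the transition state.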